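`C/[CH:3]=[CH:7]\N.N=[C:8]=[O:4]`

Picture yourself with nothing but the two drawn structures in front of you. The forecaster thought at once of two partners polarized in complementary ways. It reasoned that the amino group on C7 would push electron density through the double bond onto C3. It reasoned that C8 should be the electrophilic site of the other molecule, flanked as that carbon is by nitrogen and oxygen.

Let me fix the names for you: partner A is `C/[CH:3]=[CH:7]\N`, which bears C3 and C7, and partner B is `N=[C:8]=[O:4]`, which bears O4 and C8. The whole change is written `C/[CH:3]=[CH:7]\N.N=[C:8]=[O:4]>>[H]/N=[C:8]1\[O:4][CH:7](N)[CH:3]1C`. What must happen on the drawing? C3-C8 forms and C7-O4 forms, so a ring of four atoms closes, made up of C3, C7, O4 and C8, with the imine nitrogen left outside it.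

How would the two new bonds share the work? The forecaster expected attack of C3 on C8 to come first. It reasoned that positive character would then build on C7 next to the amino group, and that negative character would build on the nitrogen and oxygen of the other molecule. It expected the oxygen to reach C7 only afterwards. The forecaster reasoned that the carbon-carbon bond should be partially formed at the transition state, and that the carbon-oxygen contact should still be much longer. With one bond advanced and the other only starting, the forecaster judged that the transition state would sit midway along the overall progress.

And the height of the climb? The forecaster reasoned that a good nucleophile meeting a good electrophile should keep the first bond cheap. It expected a cost for closing a small ring through the oxygen end. It reasoned also that the medium would give no help to the charge separation that should develop. It therefore expected a barrier of middling height.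

Now you can turn to the calculation, geometry first. The saddle point it locates has lengths of 1.66 Å for C3-C8 and 2.39 Å for C7-O4 at the transition state, and a single imaginary frequency of 524i cm-1. One convention you need here: the charges are IAO charges and the bond orders are of Wiberg's kind, in the IAO basis, at B3LYP-D3(BJ)/def2-SVP. How far has each bond come? The calculation gives that C3-C8 has made 75% of its change in bond order at the transition state, while C7-O4 has made 10% of its change in bond order. As for the mean, on average the two forming bonds stand at 42% of their change in bond order. Where has the charge gone? By the same analysis, partner A has given up 0.63 e of charge at the transition state. As for the course of the path, the path has a single stage.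

Then the energy, and again a convention: unless something else is named, an energy here is an electronic energy at ωB97M-V/def2-TZVP on geometries from B3LYP-D3(BJ)/def2-SVP in the gas phase, and a barrier is counted from the complex of the two partners. The calculation gives a barrier of 27.1 kcal/mol in electronic energy above the complex of the two partners at ωB97M-V/def2-TZVP//B3LYP-D3(BJ)/def2-SVP in the gas phase. Across the whole step it gives a reaction energy of -0.1 kcal/mol in electronic energy between the minima at the two ends of the path at ωB97M-V/def2-TZVP//B3LYP-D3(BJ)/def2-SVP in the gas phase.

Take the guesses with me one at a time. On the carbon-carbon distance: the blind forecast of 2.02 Å for C3-C8 at the transition state came out 0.36 Å too long. On the carbon-oxygen distance: the forecast of 2.45 Å for C7-O4 came out 0.06 Å too long, which counts as a hit. On the place of the saddle point along the path: the blind forecast that the transition state would be central holds: this is a central transition state. On the height: the blind forecast of 22.0 kcal/mol for the barrier in electronic energy above the complex of the two partners at ωB97M-V/def2-TZVP//B3LYP-D3(BJ)/def2-SVP in the gas phase came out 5.1 kcal/mol too low.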